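`COC[C@:6]1(C)[C:1](=O)[CH:8]=[C:3]1C`

Let's start with what is drawn on the board. The reactant holds a four-membered ring. Going round it we meet C1, C8, C3 and C6. C1 carries the carbonyl oxygen and has C8 and C6 as its neighbours in the ring. C8 bears one hydrogen and is double-bonded to C3. C3 carries a methyl group. C6 is a quaternary carbon: it bears a methyl group and a methoxymethyl group, and its two remaining bonds go to C3 and C1. The ether oxygen is joined to C6 through a methylene carbon, and no bond to that oxygen changes.

The step we want to think through is `COC[C@:6]1(C)[C:1](=O)[CH:8]=[C:3]1C>>COC/[C:6](C)=[C:3](/C)[CH:8]=[C:1]=O`.

The step drawn here, read from left to right, is an electrocyclic ring opening of a cyclobutenone to a vinylketene.

We read the two sides against each other to see what must change. C1-C6 breaks. C1-C8 rises to a double bond, C3-C6 rises to a double bond, and C8-C3 drops to a single bond. On the right, C1 is double-bonded both to its oxygen and to C8. The methyl group on C3 and the two groups on C6 now sit on the two carbons of an alkene. The atoms on the left are the atoms on the right, with none gained and none lost.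

How would this opening run, judged from the structures alone? The forecaster reasoned that with nothing added or lost the opening would pass through one cyclic transition state and no intermediate, in one stage. The forecaster reasoned that releasing the four-membered ring would pay for much of the cost of stretching C1-C6. It also reasoned that the loss of conjugation between the carbonyl and the ring alkene would work against that. The forecaster expected the outward twist of the groups on C6 to cost energy too. The forecaster argued that the quaternary C6 would help because the new alkene would be tetrasubstituted. The forecaster judged that these terms would settle the height of the barrier. The forecaster judged that a conjugated open-chain product would lie roughly level with the ring or mildly below it, and that the transition state should sit near the middle of the path.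

Now we walk along the path from the reactant end. Energies are given in electronic energy at B3LYP-D3(BJ)/def2-SVP in the gas phase, unless something else is named, and a barrier is counted from the minimum at the reactant end of the path. Bond orders are Wiberg bond orders in the IAO basis.

We keep our eye on C1-C6, the bond that breaks.

23% into the stretch of the path in which the bonds change, the electronic energy at B3LYP-D3(BJ)/def2-SVP in the gas phase stands at 16.3 kcal/mol above the minimum at the reactant end of the path; C1-C6 is 1.78 Å long (bond order 0.74).

What we want to locate next is the top of the climb. The transition state lies at 53% of the stretch of the path in which the bonds change. For the bond we are tracking, C1-C6 reaches half of its change at 47% of that stretch. The blind forecast that the transition state would be central holds: judged by how far the bond changes have come, the transition state is central.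

How high is that top? The calculation gives a barrier in electronic energy above the minimum at the reactant end of the path at B3LYP-D3(BJ)/def2-SVP in the gas phase that comes to 24.5 kcal/mol. Beside it stands a barrier in electronic energy above the minimum at the reactant end of the path at ωB97M-V/def2-TZVP//B3LYP-D3(BJ)/def2-SVP in the gas phase that comes to 27.4 kcal/mol. The blind forecast of 31.0 kcal/mol for the barrier in electronic energy above the minimum at the reactant end of the path at B3LYP-D3(BJ)/def2-SVP in the gas phase came out 6.5 kcal/mol too high.

We go over the top and look at C1-C6 once more, out where the stretch of bond change runs to its close.

97% into the stretch of the path in which the bonds change, the electronic energy at B3LYP-D3(BJ)/def2-SVP in the gas phase stands at 15.4 kcal/mol above the minimum at the reactant end of the path; C1-C6 is 2.57 Å long (bond order 0.09). The point at 97% of that stretch is not the path's end: its energy stands 14.4 kcal/mol above the minimum at the product end of the path. The calculation finds a reaction energy in electronic energy between the minima at the two ends of the path at B3LYP-D3(BJ)/def2-SVP in the gas phase that comes to 1.0 kcal/mol. The blind forecast that the path would run in one stage holds: along the path the bonds change in one stage.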